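`CC(=O)[c:10]1[cH:11]cc[c:1]([O:5][CH2:2][CH:3]=[CH2:9])[cH:8]1`

Notes to self on the allyl aryl ether rearrangement. C8-C9 forms and O5-C2 breaks; those are the one bond made and the one bond cut. The starting material is `CC(=O)[c:10]1[cH:11]cc[c:1]([O:5][CH2:2][CH:3]=[CH2:9])[cH:8]1`: O5 sits on ring carbon C1 and carries the allyl chain C2, C3, C9, with C9 as the terminal methylene. C8 is the ring carbon between C1 and C10, and C10 bears the acetyl group. The product is `CC(=O)[C:10]1=[CH:11]C=C[C:1](=[O:5])[C@@H:8]1[CH2:9][CH:3]=[CH2:2]`.

Reading the two drawings side by side gives the remaining changes. C1-O5 rises to a double bond, which gives the ketone of the product. C2-C3 rises to a double bond, while C3-C9 drops to a single bond; the allyl unit has turned round, and the terminal methylene in the product is C2. C8 keeps its hydrogen and takes on C9, so it becomes a stereocentre with four substituents, and the six-membered carbon ring of the product is a cyclohexadienone.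

At the saddle point, six of the eight labelled atoms form a ring, namely C1, O5, C2, C3, C9 and C8, and its shape is a boat. A bond that changes lies outside this ring; C10 and C11 are the two labelled atoms that are not part of it.

Open questions for the energies: how high is the barrier, what does the reaction energy come to, and how far does each number differ from one level to another? All geometries (saddle point, reactant and product minima) were optimised once, and every other level is a single point on those structures. Convention for everything below: the level is B3LYP-D3(BJ)/def2-SVP in the gas phase and the energies are given in electronic energy, unless something else is named; a barrier is counted from the reactant at its lowest located minimum.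

Starting with the geometry's own level, the optimised structures yield a barrier in electronic energy above the reactant at its lowest located minimum at B3LYP-D3(BJ)/def2-SVP in the gas phase that comes to 36.8 kcal/mol. For the two sides of the step I have a reaction energy of 10.7 kcal/mol in electronic energy between the separate, relaxed molecules of the two sides at B3LYP-D3(BJ)/def2-SVP in the gas phase.

Next, the level whose name lacks the dispersion term. The single points give a barrier in electronic energy above the reactant at its lowest located minimum at B3LYP/def2-SVP//B3LYP-D3(BJ)/def2-SVP in the gas phase that comes to 40.2 kcal/mol. As for the shift, in electronic energy in the gas phase, the change from B3LYP-D3(BJ)/def2-SVP to B3LYP/def2-SVP//B3LYP-D3(BJ)/def2-SVP raises the barrier, counted from the reactant at its lowest located minimum, by 3.4 kcal/mol. Alongside it stands a reaction energy of 13.1 kcal/mol in electronic energy between the separate, relaxed molecules of the two sides at B3LYP/def2-SVP//B3LYP-D3(BJ)/def2-SVP in the gas phase.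

Then a different functional with a different basis set. Here the calculation finds a barrier in electronic energy above the reactant at its lowest located minimum at M06-2X/6-31G(d)//B3LYP-D3(BJ)/def2-SVP in the gas phase that comes to 45.6 kcal/mol. In electronic energy in the gas phase, the change from B3LYP-D3(BJ)/def2-SVP to M06-2X/6-31G(d)//B3LYP-D3(BJ)/def2-SVP raises the barrier, counted from the reactant at its lowest located minimum, by 8.8 kcal/mol. The two minima are separated by a reaction energy of 12.3 kcal/mol in electronic energy between the separate, relaxed molecules of the two sides at M06-2X/6-31G(d)//B3LYP-D3(BJ)/def2-SVP in the gas phase.

The remaining level has the triple-zeta basis set. The step comes out with a barrier in electronic energy above the reactant at its lowest located minimum at PBE0-D3(BJ)/def2-TZVP//B3LYP-D3(BJ)/def2-SVP in the gas phase that comes to 38.8 kcal/mol, and with a reaction energy of 10.1 kcal/mol in electronic energy between the separate, relaxed molecules of the two sides at PBE0-D3(BJ)/def2-TZVP//B3LYP-D3(BJ)/def2-SVP in the gas phase. In electronic energy in the gas phase, the change from B3LYP-D3(BJ)/def2-SVP to PBE0-D3(BJ)/def2-TZVP//B3LYP-D3(BJ)/def2-SVP raises the barrier, counted from the reactant at its lowest located minimum, by 2.0 kcal/mol.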